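The bonds to be made and broken can be read off the labelled reaction, `CC(=O)[N-:3][N+:7](C)=[CH2:1].CCO[C:4]#[CH:2]>>CCO[C:4]1=[CH:2][N:3](C(C)=O)[N:7](C)[CH2:1]1`. Two bonds form, C1-C4 and N3-C2, and none breaks outright as drawn: C1-N7 drops to a single bond, and C4-C2, a triple bond on the left, is a double bond on the right.

Take the chain of three atoms C1, N7 and N3. N3 carries a formal negative charge and an acetyl group; N7 carries a formal positive charge and a methyl group and is doubly bonded to the methylene carbon C1. The two ends of this chain, C1 and N3, are the atoms that take up new bonds. The other partner brings two carbons: C4 carries an ethoxy group through its oxygen, and C2 carries one hydrogen. The pairing as drawn joins C1 to the ethoxy-bearing carbon C4 and N3 to the hydrogen-bearing carbon C2.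

Book-keeping on the drawn structures gives three electron pairs moving round the five atoms: the pair on N3, the pi pair of C1-N7 and one pi pair of C4-C2, which end up in C1-C4, N3-C2 and a new lone pair on N7. Counting round the product, C4, C2, N3, N7 and C1 make a five-membered ring. The formal charges on N3 and N7 are gone there, and the bond between the two nitrogens is single on both sides as drawn. The ethoxy group stays on C4, now one end of a ring double bond whose other end, C2, is bonded to N3. All of this happens in the one step treated here, through one saddle point.

Each number in a solvent rests on single points at the gas-phase geometries, in electronic energy at B3LYP-D3(BJ)/def2-SVP, and is set against the gas phase; the barrier is counted from the complex of the two partners; up to 0.5 kcal/mol counts as about the same. For this step the calculation finds a barrier of 10.9 kcal/mol in the gas phase. In acetonitrile the conductor-like model raises the barrier by 2.1 kcal/mol and SMD raises it by 1.6 kcal/mol. In toluene the conductor-like model raises the barrier by 1.2 kcal/mol and SMD raises it by 0.7 kcal/mol. In the conductor-like model the barrier comes out 0.9 kcal/mol higher in acetonitrile than in toluene. Charges are IAO charges. The labelled atoms are the methylene carbon C1, the acetyl-bearing nitrogen N3, the methyl-bearing nitrogen N7, and the two carbons of the triple bond, C4 with its ethoxy group and C2 with its hydrogen; at them C1-C4 and N3-C2 form, C1-N7 drops to a single bond, and C4-C2 goes from triple to double. The labelled atoms bear 0.22 e less charge, whatever its sign, at the transition state than at the reactant end of the path. Of every 100 steps computed alike whose labelled atoms bear over 0.10 e less charge, signs aside, at the transition state, acetonitrile in the conductor-like model lowers the barrier in 31, leaves it about the same in 36 and raises it in 33: this step is one of the 33 with the higher barrier; in SMD acetonitrile raises this step's barrier.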